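`[CuH:3]<-1<-2(<-[CH2:1]=[CH:4]2[C@](CCC=C(C)C)(/C=C/c2ccc3oc(=O)[nH]c3c2)C)<-[P](CC[P]1(C)C)(C)C`

My organic partner is a terminal alkene, and it sits side-on on copper through C1 and C4. Here is the step: `[CuH:3]<-1<-2(<-[CH2:1]=[CH:4]2[C@](CCC=C(C)C)(/C=C/c2ccc3oc(=O)[nH]c3c2)C)<-[P](CC[P]1(C)C)(C)C>>[Cu:3]<-1([CH2:1][CH2:4][C@@](CCC=C(C)C)(C)/C=C/c2ccc3oc(=O)[nH]c3c2)<-[P](C)(CC[P]1(C)C)C`. I read the partner outward from C4. C4 carries a fully substituted carbon, a stereocentre. That carbon holds a methyl, a chain ending in a dimethyl-substituted alkene, and an alkenyl arm ending in a fused aromatic ring system with a cyclic carbamate. None of those groups changes its bonds in the drawing. I also find the hydrogen H3 sitting on the metal beside the alkene.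

What else holds Cu3? In the starting complex Cu3 holds bis(dimethylphosphino)ethane. Which atoms move? By the drawing, C4-H3 forms, and Cu3-H3 and Cu3-C4 break. C1 stays on Cu3 from start to end. After the step C4 is a methylene between C1 and the stereocentre, and Cu3 holds C1 as an alkyl, with the same ligand in place. The step is the shift of a hydride from copper to the inner carbon of a bound alkene. Who chose that direction? The direction of addition was set by the drawing and not found by the calculation, and the direction that puts Cu3 on C4 is not part of this account. Was any other site of the molecule in play? No other reactive group of the molecule was tried. Which spin state do I work with? The complex was treated as a singlet throughout.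

I have three points to walk: before the step, at the transition state, after the step. I turn to their shapes now. Behind geometries and energies stands OrbMol v2, a neural network potential; it was trained to reproduce ωB97M-V/def2-TZVPD, and a small network, taught at that level on copper hydride insertions that leave copper on the inner carbon and on like steps at other metals, but on none that leave copper on the end carbon, corrected both geometries and energies. I take the new bond first. At the transition state C4-H3 measures 1.68 Å. Then I take the bonds that break. Before the step Cu3-H3 is 1.59 Å, at the saddle point 1.60 Å, and Cu3-C4 is 2.16 Å before the step and 2.11 Å at the saddle point. The alkene carbons come next. Before the step C4-C1 is 1.36 Å, at the saddle point 1.42 Å. Do I get lengths after the step? Bond lengths at the end are left out, as too few were checked.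

Now I go to the energies. Values are gas-phase electronic energy, measured from the starting minimum. The step costs a climb of 11.3 kcal/mol to the saddle point. The barrier comes from a single initial conformer. The step ends 10.4 kcal/mol below its start. Going from the end back over the saddle point, I read a return barrier of 21.7 kcal/mol. What do these energies leave out? The electronic energies include no zero-point energy, while a hydrogen moves in this step. How much of the cycle do I have in hand? Just this one step of the cycle was calculated.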